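`FC(F)[C+]([CH:3]=[CH2:9])[CH:5]=[CH2:6]`

C9-C6 forms in this step, joining the two methylene ends of the cation `[CH2:9]=[CH:3][C+]([CH:5]=[CH2:6])C(F)F`. C9-C3 drops to a single bond, C5-C6 drops to a single bond, and the bond between C5 and the carbon bearing the difluoromethyl group rises to a double bond. No bond breaks. The product is `FC(F)C1=[CH:5][CH2:6][CH2:9][CH+:3]1`, a five-membered ring. The formal positive charge moves from the carbon bearing the difluoromethyl group to C3.

What has to be known before anyone quotes a barrier for this change? How high does the saddle point stand? In which kind of energy is that height given, and from which zero? A careful reader settles the terms of the count at the outset: energies are given in electronic energy at ωB97M-V/def2-TZVP//B3LYP-D3(BJ)/def2-SVP in the gas phase, unless something else is named, and a barrier is counted from the reactant at its lowest located minimum. On those terms the calculation finds a barrier of 2.5 kcal/mol in electronic energy above the reactant at its lowest located minimum at ωB97M-V/def2-TZVP//B3LYP-D3(BJ)/def2-SVP in the gas phase.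

What happens to that figure once the next term is included? The step then has a barrier of 1.9 kcal/mol in electronic energy with zero-point energy above the reactant at its lowest located minimum at ωB97M-V/def2-TZVP//B3LYP-D3(BJ)/def2-SVP in the gas phase. Seen as a shift, going from electronic energy to electronic energy with zero-point energy at B3LYP-D3(BJ)/def2-SVP in the gas phase moves the barrier, counted from the reactant at its lowest located minimum, by 0.6 kcal/mol, which counts as about the same.

What does enthalpy do? Here the step has a barrier of 1.2 kcal/mol in enthalpy above the reactant at its lowest located minimum at ωB97M-V/def2-TZVP//B3LYP-D3(BJ)/def2-SVP in the gas phase. Seen the same way, going from electronic energy to enthalpy at B3LYP-D3(BJ)/def2-SVP in the gas phase lowers the barrier, counted from the reactant at its lowest located minimum, by 1.3 kcal/mol.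

Free energy is the next kind to examine. The harmonic treatment yields a barrier of 2.6 kcal/mol in free energy (harmonic, 1 atm) above the reactant at its lowest located minimum at ωB97M-V/def2-TZVP//B3LYP-D3(BJ)/def2-SVP in the gas phase. As a shift, going from electronic energy to free energy (harmonic, 1 atm) at B3LYP-D3(BJ)/def2-SVP in the gas phase moves the barrier, counted from the reactant at its lowest located minimum, by 0.2 kcal/mol, which counts as about the same.

Does the treatment of the low modes matter? With those modes handled after Grimme, the step has a barrier of 2.5 kcal/mol in free energy (low modes after Grimme, 1 atm) above the reactant at its lowest located minimum at ωB97M-V/def2-TZVP//B3LYP-D3(BJ)/def2-SVP in the gas phase. Put as a shift, going from electronic energy to free energy (low modes after Grimme, 1 atm) at B3LYP-D3(BJ)/def2-SVP in the gas phase moves the barrier, counted from the reactant at its lowest located minimum, by 0.1 kcal/mol, which counts as about the same.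

The standard state of a free energy is the reference pressure or concentration at which each dissolved species is taken to be present. What happens when that reference is changed? The harmonic treatment now yields a barrier of 2.6 kcal/mol in free energy (harmonic, 1 M) above the reactant at its lowest located minimum at ωB97M-V/def2-TZVP//B3LYP-D3(BJ)/def2-SVP in the gas phase. The treatment after Grimme yields a barrier of 2.5 kcal/mol in free energy (low modes after Grimme, 1 M) above the reactant at its lowest located minimum at ωB97M-V/def2-TZVP//B3LYP-D3(BJ)/def2-SVP in the gas phase.

The zero remains to be tested, since every figure so far shares one. Does moving it change the number? The path has a second starting point of its own. Counted from there, the same saddle point has a barrier of 3.2 kcal/mol in electronic energy above the minimum at the reactant end of the path at ωB97M-V/def2-TZVP//B3LYP-D3(BJ)/def2-SVP in the gas phase.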